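`CS[C:4](=[S:2])[O:8][CH2:7][CH2:6]C1CCC1`

Study notes, one step. On C4 sit three heteroatoms as drawn: S2 with a double bond, O8 with a single bond, and a sulfur that bears a methyl group. O8 links C4 to the methylene carbon C7. C7 is bonded to C6, and C6 holds H6 and a cyclobutyl ring. The step as drawn: `CS[C:4](=[S:2])[O:8][CH2:7][CH2:6]C1CCC1>>CS[C:4]([SH:2])=[O:8].C1CC([CH:6]=[CH2:7])C1`. The step drawn here, read from left to right, is a Chugaev elimination.

Reading the drawing, H6-S2 forms, while H6-C6 and C7-O8 break. C6-C7 rises to a double bond, O8-C4 rises to a double bond, and C4-S2 drops to a single bond. The methyl-bearing sulfur stays on C4 in the drawn product, and the cyclobutyl ring stays on C6. The reacting atoms S2, C4, O8, C7, C6 and H6 form a ring of six atoms at the transition state.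

From these structures the forecaster reasoned that the large sulfur S2 should pick up H6 readily. It argued that the primary carbon C7 would give little support to carbocation character as C7-O8 stretched, and that this would keep the barrier from being low. The forecaster expected one concerted stage with no intermediate on the path. The forecaster reasoned that O8 would be a good leaving group once S2 began to build negative charge. C7-O8 should therefore stretch ahead of the new H6-S2 bond. The transition state would then be central, neither early nor late.

Now the calculation. Energies are given in electronic energy at B3LYP-D3(BJ)/def2-SVP in the gas phase, unless something else is named, and a barrier is counted from the minimum at the reactant end of the path. Bond orders are Wiberg bond orders in the IAO basis.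

How many stages does the path have? The blind forecast that the path would run in one stage holds: the path has a single stage.

Look at H6-S2, H6-C6 and C7-O8: at 26% of the stretch of the path in which the bonds change the electronic energy at B3LYP-D3(BJ)/def2-SVP in the gas phase is 33.1 kcal/mol above the minimum at the reactant end of the path, with H6-S2 at 2.06 Å (bond order 0.11), H6-C6 at 1.12 Å (0.80), C7-O8 at 1.82 Å (0.64).

Where does the transition state lie? The transition state lies at 50% of the stretch of the path in which the bonds change. The blind forecast that the transition state would be central holds: the three forming and breaking bonds have made 44% of their change in bond order at the transition state, on average: by that measure (under 40% early, over 60% late) it is central; where it lies on the way, in per cent of the stretch, is another measure.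

How high is the climb? The calculation gives a barrier in electronic energy above the minimum at the reactant end of the path at ωB97M-V/def2-TZVP//B3LYP-D3(BJ)/def2-SVP in the gas phase that comes to 45.6 kcal/mol. Next to it stands a barrier in electronic energy above the minimum at the reactant end of the path at B3LYP-D3(BJ)/def2-SVP in the gas phase that comes to 38.8 kcal/mol. The blind forecast of 33.0 kcal/mol for the barrier in electronic energy above the minimum at the reactant end of the path at B3LYP-D3(BJ)/def2-SVP in the gas phase came out 5.8 kcal/mol too low.

Do the bonds change together or one after the other? The blind forecast that C7-O8 would change before H6-S2 along the path holds: along the path H6-S2 lags behind C7-O8. For the carbon-bound pair, along the path H6-C6 lags behind C7-O8. Bond by bond, C7-O8 is half changed at 41% of the stretch of the path in which the bonds change; H6-S2 is half changed at 58% of that stretch; H6-C6 is half changed at 57% of that stretch.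

Now back to H6-S2 and C7-O8 on the far side of the saddle: at 75% of the stretch of the path in which the bonds change the electronic energy at B3LYP-D3(BJ)/def2-SVP in the gas phase is 27.6 kcal/mol above the minimum at the reactant end of the path, with H6-S2 at 1.38 Å (bond order 0.84), H6-C6 at 1.76 Å (0.11), C7-O8 at 2.24 Å (0.07). At 75% of that stretch the path is not yet at its end: the energy there lies 19.3 kcal/mol above the minimum at the product end of the path. The step as a whole comes with a reaction energy of 8.3 kcal/mol in electronic energy between the minima at the two ends of the path at B3LYP-D3(BJ)/def2-SVP in the gas phase.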